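`C[C:1]1=[C:5](Br)[CH2:9]S[CH2:3]1>>C[c:1]1[c:5](Br)[cH:9]s[cH:3]1.[H][H]`

`C[C:1]1=[C:5](c2cccc(C#N)c2)[CH2:9]S[CH2:3]1>>C[c:1]1[c:5](-c2cccc(C#N)c2)[cH:9]s[cH:3]1.[H][H]`

The pair shown is made of two reactions of a single class: each time, from left to right as drawn, a loss of dihydrogen from a five-membered ring (a 1,4-elimination across the ring).

The single change between the two structures is the group on C5: the bromo member carries a bromine atom there, and the 3-cyanophenyl member carries a 3-cyanophenyl group, joined to C5 through a ring carbon. The left-hand side of each reaction is one molecule, a five-membered ring of four carbons and one sulfur, with a methyl group on C1, a double bond C5-C1, and the methylene carbons C3 and C9 flanking the sulfur. The right-hand side of each is two molecules: dihydrogen and a thiophene ring. In both reactions, two bonds break, H9-C9 and C3-H3, and one forms, H9-H3. With the thiophene ring written in alternating single and double bonds, C9-C5 rises to a double bond, C1-C3 rises to a double bond, and C5-C1 drops to a single bond. The varied group stands on C5 on both sides of each reaction. C5 is an end of C9-C5 and of C5-C1, and it is next to C9, the carbon that gives up H9. C1 stands between C5 and C3, the carbon that gives up H3.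

A difference of 1.0 kcal/mol or less is too close to call; above that, the lower reaction energy is the more negative or less positive one; for both members the reaction energy is taken between the separate, relaxed molecules of the two sides, right-hand side less left-hand side; the reaction energies compared come from the single level B3LYP-D3(BJ)/def2-SVP, for the gas phase; structures are not part of the comparison: reactants and products are those of B3LYP-D3(BJ)/def2-SVP, and so are the harmonic frequencies; in the zero-point-corrected energy each molecule's electronic energy is raised by the zero-point energy of its harmonic vibrations.

The bromo member's reaction energy in electronic energy amounts to 17.9 kcal/mol, the 3-cyanophenyl member's to 16.0 kcal/mol, so that the 3-cyanophenyl member lies 1.9 kcal/mol lower.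

For the reaction energy in the zero-point-corrected energy the calculation returns 10.0 kcal/mol for the bromo member and 8.2 kcal/mol for the 3-cyanophenyl member; the two differ by 1.8 kcal/mol, with the 3-cyanophenyl member the lower.

On paper, the 3-cyanophenyl member's reaction forwards and the bromo member's backwards add up to an exchange, whose energy is the 3-cyanophenyl member's reaction energy less the bromo member's.

From electronic energy to the zero-point-corrected energy, -7.9 kcal/mol is the shift of the bromo member's reaction energy and -7.8 kcal/mol that of the 3-cyanophenyl member's; with its sign, the difference is -1.9 kcal/mol before and -1.8 kcal/mol after the change, 0.1 kcal/mol apart.

For this class the count runs over 247 pairs, which draw on 215 reactions: a reaction energy shifts by 7.7 kcal/mol in the median, a difference by 0.1 kcal/mol (sizes only); eight in ten differences change by 0.1 kcal/mol at most; ranking is possible in electronic energy for 97 pairs: in the zero-point-corrected energy the ranking comes out the same in 89, opposite in none, too close to call in 8; this pair is one of the pairs counted for the class.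

On a further pair from this class, the difference in electronic energy serves as the estimate in the zero-point-corrected energy, to within 0.1 kcal/mol eight times out of ten; of the 97 ranked pairs the ranking survives in 89; single reaction energies are shifted at least twice as much, 7.7 kcal/mol against 0.1 kcal/mol in the median; agreement between the two settings is counted; the accuracy of the harmonic treatment is a separate matter.

For this pair the rule is off by 0.1 kcal/mol, a miss within the 0.1 kcal/mol that covers eight pairs in ten; in electronic energy as in the zero-point-corrected energy, the lower reaction energy belongs to the 3-cyanophenyl member.

How often such an estimate holds was counted on some computed cases of the class; for further cases it may hold less often.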